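The forecaster had the drawn reaction and the list of bonds that change, and it had the level and the medium. It saw no energy, no length and no charge from the calculation. The reaction as drawn is `O[CH3:4].C[C:6]([N:1]=[C:7]=N)=[CH2:5]>>[H]/N=[C:7](\[N:1]=[C:6](C)[CH3:5])[CH2:4]O`. Partner A is `[CH3:4]O`, which bears C4 and H4, and partner B is `[CH2:5]=[C:6](C)[N:1]=[C:7]=N`, which bears N1, C5, C6 and C7.

What can be read off the drawing? In partner A, H4 stands on C4, next to the hydroxyl group. In partner B, C7 lies between N1 and a terminal nitrogen, with a double bond to each. N1 carries C6, and C6 bears a methyl group and the methylene end C5. Two bonds form, C5-H4 and C4-C7, and C4-H4 breaks. C7-N1 drops to a single bond, C6-N1 rises to a double bond, and C5-C6 drops to a single bond. The reacting atoms C4, H4, C5, C6, N1 and C7 form a ring of six atoms at the transition state.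

What did the forecaster make of this? The forecaster reasoned that a carbon-hydrogen bond beside a hydroxyl group would be only mildly weakened. The forecaster argued that delivering H4 to C5 while building C4-C7 would demand heavy reorganisation before new bonding paid back. The forecaster concluded that the barrier should stand above typical pericyclic values.

For the geometry, the forecaster expected H4 to be in flight at the transition state, with C4-H4 stretched. It expected C4-C7 to develop later and to stay long. The forecaster thought that a gain in conjugation should make the step exothermic, but it was mistaken about that gain: partner B already has a conjugated pair of double bonds, just as the product does. It concluded that the transition state should be central, neither clearly early nor clearly late.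

How high does the step climb? What follows is electronic energy at ωB97M-V/def2-TZVP on geometries from B3LYP-D3(BJ)/def2-SVP in the gas phase wherever nothing else is named, with each barrier counted from the complex of the two partners. Along the path the bonds change in one stage. The two ends of that path are separated by a reaction energy in electronic energy between the minima at the two ends of the path at ωB97M-V/def2-TZVP//B3LYP-D3(BJ)/def2-SVP in the gas phase that comes to -22.0 kcal/mol. Keeping the structures of the saddle point and of the minima on both sides as B3LYP-D3(BJ)/def2-SVP gave them, the barrier in electronic energy above the complex of the two partners in the gas phase is 54.3 kcal/mol at B3LYP-D3(BJ)/def2-SVP, 58.3 kcal/mol at M06-2X/def2-TZVP and 58.7 kcal/mol at ωB97M-V/def2-TZVP. The blind forecast of 48.0 kcal/mol for the barrier in electronic energy above the complex of the two partners at ωB97M-V/def2-TZVP//B3LYP-D3(BJ)/def2-SVP in the gas phase lies 10.7 kcal/mol under the calculated value.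

What does it cost to bring the two partners into shape? The electronic distortion energy of partner A at B3LYP-D3(BJ)/def2-SVP in the gas phase, 41.5 kcal/mol, is larger than that of partner B, 36.1 kcal/mol. Set against this stands an electronic interaction energy of -31.4 kcal/mol between the two distorted partners at the transition state at B3LYP-D3(BJ)/def2-SVP in the gas phase.

Which frontier pairing lies closer, and where does charge go? Charges are IAO charges and bond orders are Wiberg bond orders in the IAO basis, at B3LYP-D3(BJ)/def2-SVP. The gap from the HOMO of partner B to the LUMO of partner A at B3LYP-D3(BJ)/def2-SVP, 7.9 eV, is larger than the gap from the HOMO of partner A to the LUMO of partner B at B3LYP-D3(BJ)/def2-SVP, 6.6 eV. Partner A has given up 0.13 e of charge at the transition state, and partner B has taken up 0.13 e of charge at the transition state. The central carbon of partner B shows 0.35 e on C7 at the reactant end of the path and 0.27 e on C7 at the transition state. The methylene end of partner B shows -0.34 e on C5 at the reactant end of the path and -0.39 e on C5 at the transition state.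

How long are the bonds at the saddle point? Start with the bond that breaks: the calculation has C4-H4 measuring 1.11 Å at the reactant end of the path and C4-H4 measuring 1.52 Å at the transition state. The forecast of 1.38 Å for C4-H4 is 0.14 Å shorter than the calculated value.

Now the bond between the two carbons. The optimised structures have C4-C7 measuring 1.52 Å at the product end of the path and C4-C7 measuring 2.36 Å at the transition state. The forecast of 2.15 Å for C4-C7 is 0.21 Å shorter than the calculated value.

The bond that receives the hydrogen comes with C5-H4 measuring 1.31 Å and C5-H4 measuring 1.10 Å at the product end of the path.

How far along is the saddle point as a whole? Around the chain of heavy atoms it carries a C7-N1 bond order of 1.59 at the transition state, a C6-N1 bond order of 1.33 and a C5-C6 bond order of 1.32. For the bonds that form and break, C4-H4 has made 62% of its change in bond order, C5-H4 has made 58% of its change in bond order and C4-C7 has made 29% of its change in bond order. The three forming and breaking bonds have made 49% of their change in bond order on average, and the step has a synchronicity of 0.79 at the transition state. The blind forecast that the transition state would be central holds: this is a central transition state.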